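`C[Si:8](C)(C)[N:9]1CC[C@H](CC#N)[C:5]1=[O:2]`

A trimethylsilyl group sits on the ring nitrogen N9, and a carbonyl oxygen O2 sits on the neighbouring ring carbon C5, in the reaction `C[Si:8](C)(C)[N:9]1CC[C@H](CC#N)[C:5]1=[O:2]>>C[Si:8](C)(C)[O:2][C:5]1=[N:9]CC[C@@H]1CC#N`. As drawn, from left to right, this step is a 1,3-shift of a silyl group from nitrogen to oxygen. The reactant is a neutral molecule, and no atom in it carries a formal charge. Its five-membered ring consists of N9, two methylene carbons, one methine carbon and C5. N9 has three neighbours: the silicon Si8, the carbonyl carbon C5 and a ring methylene carbon. Si8 bears three methyl groups in addition to N9. C5 is joined to O2 by a double bond, and its remaining neighbours are N9 and the ring methine carbon. That methine carbon is a stereocentre and carries a cyanomethyl side chain, in which a methylene carbon links the cyano group to the ring. O2 is bonded to C5 alone and lies three bonds from Si8, along the chain through N9 and C5. The two ring methylene carbons, the methine carbon and the side chain stand outside the bonds that change, and the configuration at the stereocentre is the same in both drawings. Four bonds change, all of them among Si8, N9, C5 and O2. Si8-O2 forms and Si8-N9 breaks. N9-C5 rises to a double bond, and C5-O2 drops to a single bond. The product has the same five-membered ring, which now contains a carbon-nitrogen double bond. N9 now bears its two ring neighbours alone, C5 bears the silylated oxygen, and O2 bridges C5 and Si8. Counted from the reactant at its lowest located minimum; in this class one molecule passes through the saddle point; all at B3LYP-D3(BJ)/def2-SVP in the gas phase, the geometries and harmonic frequencies too. The energy that vibrations keep at absolute zero, the zero-point energy, differs between starting point and saddle point: that difference is added. In electronic energy 28.9 kcal/mol, with zero-point energy 28.2 kcal/mol: this reaction's correction comes to -0.7 kcal/mol. 104 reactions counted for the class: a median correction of -0.5 kcal/mol, four in five between -0.8 kcal/mol and -0.3 kcal/mol. For a further reaction of the class: its electronic barrier less 0.5 kcal/mol, margin 0.3 kcal/mol: enough in at least four of five counted reactions. What the median correction gives here, 28.4 kcal/mol, misses the computed 28.2 kcal/mol by 0.2 kcal/mol: inside the margin.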